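`C[CH2:4][CH:5](N)[O:8][CH:9]=O`

The bonds to be made and broken, C4-C9 against C5-C4 and C9-O8, belong to the reaction `C[CH2:4][CH:5](N)[O:8][CH:9]=O>>N[CH:5]=[O:8].C[CH2:4][CH:9]=O`. In this step a carbon-carbon bond forms, a carbon-carbon bond breaks, a carbon-oxygen bond breaks and a carbon-oxygen single bond becomes a double bond; the steps of its class, steps that start from one molecule, taken from two public data sets and computed anew, all share this pattern of bonds between the same elements. The class takes in which changing bonds share an atom and leaves out all else in a structure; in size the members go up to 10 non-hydrogen atoms. The reactant is a formate ester with an open chain. Its carbon C5 bears an amino group and one hydrogen, and it is bonded to the ester oxygen O8 and to C4, the methylene carbon of an ethyl group. C5 thus carries four different substituents, and the drawing gives it no configuration. O8 links C5 to the formyl carbon C9, which bears one hydrogen and a doubly bonded oxygen. C4 carries two hydrogens and the methyl group. One molecule gives two: C5-C4 and C9-O8 break. At the saddle point C4, C5, O8 and C9 form a ring of four atoms. C4-C9 is the new bond, and it gives propanal, `C[CH2:4][CH:9]=O`, in which C9 now bears the ethyl group, its hydrogen and its carbonyl oxygen. C5-O8 rises to a double bond, and it gives formamide, `N[CH:5]=[O:8]`, in which C5 bears the amino group, its hydrogen and the carbonyl oxygen O8. Gas phase, electronic energies, barriers from the minimum at the reactant end of the path; the geometries come from B3LYP-D3(BJ)/def2-SVP. Between B3LYP/def2-SVP and B3LYP-D3(BJ)/def2-SVP this step's barrier moves by -1.0 kcal/mol: from 72.6 kcal/mol to 71.6 kcal/mol. Eight of ten of the 107 steps of its class computed alike show a move between -2.2 kcal/mol and -0.3 kcal/mol, with a median of -1.2 kcal/mol: this step lies inside that span. For a next step computed alike expect the barrier at B3LYP-D3(BJ)/def2-SVP within 1.0 kcal/mol of its barrier at B3LYP/def2-SVP plus the class's median: of the steps counted, eight of ten or more bear that out. For this step the sum of 72.6 kcal/mol and the median is 71.4 kcal/mol; the barrier at B3LYP-D3(BJ)/def2-SVP is 71.6 kcal/mol, 0.2 kcal/mol away, within the allowance; without the median the distance is 1.0 kcal/mol. This step is itself among the 107 steps counted.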